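`C[C@@H:9](c1cccc([N+](=O)[O-])c1)/[CH:7]=[CH:6]\[CH:8]=[CH2:1]`

I look at C9. It carries a methyl group, a meta-nitrophenyl ring and the hydrogen H9. C9 is bonded to C7, C7 is double-bonded to C6, C6 is bonded to C8, and C8 is double-bonded to the methylene end C1.

The step as drawn: `C[C@@H:9](c1cccc([N+](=O)[O-])c1)/[CH:7]=[CH:6]\[CH:8]=[CH2:1]>>C/[C:9](c1cccc([N+](=O)[O-])c1)=[CH:7]\[CH:6]=[CH:8]/[CH3:1]`

As drawn, from left to right, this step is a [1,5]-sigmatropic hydrogen shift.

I read across both sides. The H9-C1 bond forms. The H9-C9 bond breaks. C9-C7 rises to a double bond. C6-C8 rises to a double bond. C7-C6 drops to a single bond. C8-C1 drops to a single bond.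

How high should the climb be? The forecaster reasoned that the H9-C9 bond was weakened by its tertiary benzylic-type position. The adjacent ring should stabilize partial radical character at C9. The forecaster expected the meta nitro group to matter only weakly. The barrier should therefore sit below that of an unsubstituted pentadiene.

And the energy of the step? The forecaster argued that the bonds traded all favored the product. The new double bond at C9 should come into conjugation with the aryl ring. The step should run downhill.

I need a scale now. What follows is electronic energy at ωB97M-V/def2-TZVP on geometries from B3LYP-D3(BJ)/def2-SVP in the gas phase, with each barrier counted from the reactant at its lowest located minimum, wherever nothing else is named.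

I start with the bare saddle point. The calculation gives a barrier of 37.2 kcal/mol at ωB97M-V/def2-TZVP//B3LYP-D3(BJ)/def2-SVP in the gas phase, in electronic energy, above the reactant at its lowest located minimum.

The blind forecast of 32.0 kcal/mol for the barrier in electronic energy above the reactant at its lowest located minimum at ωB97M-V/def2-TZVP//B3LYP-D3(BJ)/def2-SVP in the gas phase turned out 5.2 kcal/mol too low.

I go on to the other kinds of energy. Zero-point energy is the vibrational energy that a molecule keeps even at absolute zero. With it included, I have a barrier of 34.2 kcal/mol at ωB97M-V/def2-TZVP//B3LYP-D3(BJ)/def2-SVP in the gas phase, in electronic energy with zero-point energy, above the reactant at its lowest located minimum.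

I take the next kind. Here I find a barrier of 33.5 kcal/mol at ωB97M-V/def2-TZVP//B3LYP-D3(BJ)/def2-SVP in the gas phase, in enthalpy, above the reactant at its lowest located minimum.

Then comes free energy. The harmonic treatment yields a barrier of 36.1 kcal/mol at ωB97M-V/def2-TZVP//B3LYP-D3(BJ)/def2-SVP in the gas phase, in free energy (harmonic, 1 atm), above the reactant at its lowest located minimum.

I change the low modes. That step yields a barrier of 35.4 kcal/mol at ωB97M-V/def2-TZVP//B3LYP-D3(BJ)/def2-SVP in the gas phase, in free energy (low modes after Grimme, 1 atm), above the reactant at its lowest located minimum.

I change the standard state too. I arrive at a barrier of 35.4 kcal/mol at ωB97M-V/def2-TZVP//B3LYP-D3(BJ)/def2-SVP in the gas phase, in free energy (low modes after Grimme, 1 M), above the reactant at its lowest located minimum.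

Where does the count start? The path has a reactant end of its own, and I take that as a second zero. From it I get a barrier of 34.7 kcal/mol at ωB97M-V/def2-TZVP//B3LYP-D3(BJ)/def2-SVP in the gas phase, in electronic energy, above the minimum at the reactant end of the path.

I turn to where the step leads. The step shows a -4.6 kcal/mol reaction energy at ωB97M-V/def2-TZVP//B3LYP-D3(BJ)/def2-SVP in the gas phase, in electronic energy, between the reactant and the product, each at its lowest located minimum.

The blind forecast of -9.0 kcal/mol for the reaction energy in electronic energy between the reactant and the product, each at its lowest located minimum at ωB97M-V/def2-TZVP//B3LYP-D3(BJ)/def2-SVP in the gas phase turned out 4.4 kcal/mol too low.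

The path shows a -5.6 kcal/mol reaction energy at ωB97M-V/def2-TZVP//B3LYP-D3(BJ)/def2-SVP in the gas phase, in electronic energy, between the minima at the two ends of the path.

The geometry method shows a -7.3 kcal/mol reaction energy at B3LYP-D3(BJ)/def2-SVP in the gas phase, in electronic energy, between the minima at the two ends of the path.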